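`O=C(c1cccc([C:9]#[N+:8][S-:7])c1)C(F)(F)F.[CH2:6]=[CH2:2]>>O=C(c1cccc([C:9]2=[N:8][S:7][CH2:2][CH2:6]2)c1)C(F)(F)F`

`CCc1cccc([C:9]#[N+:8][S-:7])c1.[CH2:6]=[CH2:2]>>CCc1cccc([C:9]2=[N:8][S:7][CH2:2][CH2:6]2)c1`

Taken from left to right as drawn, the one reaction is a 1,3-dipolar cycloaddition of a nitrile sulfide to an alkene and so is the other.

Same in both, the trifluoroacetyl member and the ethyl member: the left-hand side holds two separate molecules. One is ethene, with its carbons labelled C6 and C2. The other is a benzene ring carrying the nitrile sulfide chain C9, N8, S7, attached to the ring through C9, with a formal plus charge on N8 and a formal minus charge on S7. The right-hand side of each reaction is one molecule, and it has a new five-membered ring hanging off the benzene ring. Atoms of that ring, in order: C9, N8, S7, C2, C6. Both formal charges are gone there.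

Bond changes, for both members at once: two bonds form, C9-C6 and S7-C2. C6-C2 drops to a single bond. C9-N8 is drawn triple on the left and double on the right.

Now the one thing that differs. The trifluoroacetyl member has a trifluoroacetyl group on the benzene ring, and the ethyl member has an ethyl group at that very position. On both sides of each reaction, this group stands meta to the ring carbon that bears C9. So it is on none of the atoms whose bonds change and next to none of them: one ring carbon lies between its ring carbon and the one holding C9.

Reaction energies are ranked with their signs, the more negative being the lower, and not ranked at 1.0 kcal/mol or less apart; a reaction energy is, for both members, the difference between the separate, relaxed molecules of the two sides, left-hand side subtracted from right-hand side; the level B3LYP-D3(BJ)/def2-SVP and electronic energy are common to the four reaction energies; the structures of reactants and products were optimised once, in the gas phase, and both media use them.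

Taken in the gas phase, the reaction energy is -48.1 kcal/mol in the trifluoroacetyl member's case and -45.3 kcal/mol in the ethyl member's: the trifluoroacetyl member is lower in reaction energy by 2.8 kcal/mol.

The trifluoroacetyl member has a reaction energy of -46.8 kcal/mol in a conductor-like polarizable continuum model of acetonitrile, the ethyl member one of -44.2 kcal/mol: a difference of 2.6 kcal/mol, and the trifluoroacetyl member lies lower.

On paper, the ethyl member's reaction forwards and the trifluoroacetyl member's backwards add up to an exchange, whose energy is the ethyl member's reaction energy less the trifluoroacetyl member's.

The step from the gas phase to the conductor-like model of acetonitrile changes the reaction energy of the trifluoroacetyl member by +1.3 kcal/mol and that of the ethyl member by +1.1 kcal/mol; the difference between the two changes by 0.2 kcal/mol, from +2.8 kcal/mol to +2.6 kcal/mol.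

The count for this class covers 1,131 pairs built from 621 reactions: 0.8 kcal/mol is the median size of a difference's change, 2.7 kcal/mol that of a reaction energy's shift; in eight pairs out of ten the change is 1.6 kcal/mol or less; a lower member is named in the gas phase in 879 pairs; in the conductor-like model of acetonitrile that member stays lower in 811, gives way in 2, and the call is too close in 66; that count includes this pair.

Given a further pair from this class, estimate the difference in the conductor-like model of acetonitrile by the one in the gas phase; eight times out of ten the two lie within 1.6 kcal/mol; the lower member stays the lower in 811 of 879 pairs that can be ranked; single reaction energies are shifted at least twice as much, 2.7 kcal/mol against 0.8 kcal/mol in the median; whether the continuum model is right in itself, these counts do not say.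

This pair's own difference changes by 0.2 kcal/mol between the two settings, within the rule's 1.6 kcal/mol; the ranking is the same both times: the trifluoroacetyl member lies lower in the gas phase and in the conductor-like model of acetonitrile.

How often such an estimate holds was counted on some computed cases of the class; for further cases it may hold less often.

On the same geometries the more reliable ωB97M-V/def2-TZVP gives gas-phase reaction energies of -55.8 kcal/mol for the trifluoroacetyl member and -52.6 kcal/mol for the ethyl member.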